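`C[Si](C)(C)[C@H:2]1[C:9](=O)[CH:7]=[C:4]1C(F)(F)F`

Question: what does exchanging one group on a four-membered ring ketone do to the opening of that ring?

The single change is the group on C2: trimethylsilyl in one member, bromo in the other. Everything else is common to both, with a trifluoromethyl group on C4, a hydrogen on C7 and the ketone oxygen on C9. The trimethylsilyl member reacts as `C[Si](C)(C)[C@H:2]1[C:9](=O)[CH:7]=[C:4]1C(F)(F)F>>C[Si](C)(C)/[CH:2]=[C:4](/C(F)(F)F)[CH:7]=[C:9]=O`, and the bromo member as `O=[C:9]1[CH:7]=[C:4](C(F)(F)F)[C@H:2]1Br>>O=[C:9]=[CH:7]/[C:4](C(F)(F)F)=[CH:2]\Br`. Read from the drawings, C9-C2 breaks in each and the ring opens into a chain. C9-C7 rises to a double bond, C4-C2 rises to a double bond and C7-C4 drops to a single bond, leaving C9 doubly bonded to both C7 and its oxygen. The varied group stands directly on an atom that loses a bond, at one end of the bond that breaks, and it stays on C2 in the product.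

How high is each barrier? What do C2 and C9 look like at each transition state? Where does each step end?

Start with the barriers. The setting, unless another is named: electronic energy, ωB97M-V/def2-TZVP//B3LYP-D3(BJ)/def2-SVP, the gas phase; a barrier is measured from the minimum at the reactant end of the path. In the calculation, going from the trimethylsilyl member to the bromo member raises the barrier in electronic energy above the minimum at the reactant end of the path at ωB97M-V/def2-TZVP//B3LYP-D3(BJ)/def2-SVP in the gas phase by 8.9 kcal/mol, from 24.9 kcal/mol to 33.8 kcal/mol.

Next comes the transition state of each member. The bond orders are of Wiberg's kind, in the IAO basis and the charges are IAO charges, at B3LYP-D3(BJ)/def2-SVP. Seen along the reaction path, the transition state is central in both members.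

The exchanged group sits on C2. The bond to ask about next is C9-C2, the one that breaks. How long is it at the saddle point in each member, and what charge does its other end, C9, carry there? The two members are about the same in the C9-C2 distance and the charge on C9, all at the transition state.

Attention turns to C2 itself, the atom that bears the exchanged group. What charge sits on it at the saddle point? The charge on C2 at the transition state of the trimethylsilyl member, -0.50 e, is more negative than that at the transition state of the bromo member, -0.30 e.

The ends of the two paths remain. Each product is an open chain, with the trimethylsilyl or the bromo group on a carbon double-bonded to C4. How do the two reaction energies compare? The reaction energy in electronic energy between the minima at the two ends of the path at ωB97M-V/def2-TZVP//B3LYP-D3(BJ)/def2-SVP in the gas phase for the trimethylsilyl member, -1.5 kcal/mol, is higher than that for the bromo member, -5.6 kcal/mol.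

One question on the barriers remains: how far does the effect of the exchange hang on the method? The trimethylsilyl member has a 22.8 kcal/mol barrier in electronic energy above the minimum at the reactant end of the path at B3LYP-D3(BJ)/def2-SVP in the gas phase for the trimethylsilyl member. The bromo member comes to a 30.9 kcal/mol barrier in electronic energy above the minimum at the reactant end of the path at B3LYP-D3(BJ)/def2-SVP in the gas phase for the bromo member.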